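`CC(=O)[C:9]1=[CH:2][C@H:1](c2ccccc2)[S:5](=O)(=O)[CH2:8]1>>CC(=O)[C:9](/[CH:2]=[CH:1]/c1ccccc1)=[CH2:8].O=[S:5]=O` is the acetyl member, and `N#CC[C:9]1=[CH:2][C@H:1](c2ccccc2)[S:5](=O)(=O)[CH2:8]1>>N#CC[C:9](/[CH:2]=[CH:1]/c1ccccc1)=[CH2:8].O=[S:5]=O` is the cyanomethyl member. Taken from left to right as drawn, the one reaction is a cheletropic loss of sulfur dioxide from a 3-sulfolene to a diene and so is the other.

An acetyl group on C9 in the acetyl member, a cyanomethyl group on C9 in the cyanomethyl member: that is the single change between the two structures. The acetyl group is joined to C9 through its carbonyl carbon, the cyanomethyl group through its methylene carbon. On the left-hand side of each reaction stands one molecule, a five-membered ring of S5, C1, C2, C9 and C8. S5 carries two oxygens, C1 carries a phenyl group, and C2 and C9 share the ring's double bond. On the right-hand side stand two molecules: sulfur dioxide, which holds S5 and its two oxygens, and an open-chain diene, with C8 as its methylene end and C1 as its phenyl-bearing end. Two bonds are gone from the left-hand side: C1-S5 and C8-S5 break, and the ring is open. In the carbon chain, C1-C2 rises to a double bond, C9-C8 rises to a double bond, and C2-C9 drops to a single bond. The changed group sits directly on C9 on both sides, an atom whose bonds change. On the left-hand side C9 stands next to C8, one of the two carbons bonded to S5, and C2 lies between C9 and C1, the other. On the right-hand side C9 is an inner carbon of the diene.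

One definition serves both members: right-hand side less left-hand side, taken between the separate, relaxed molecules of the two sides; gas phase and electronic energy are common to the four reaction energies; the structures of reactants and products were optimised once, at B3LYP-D3(BJ)/def2-SVP, and both levels use them; which member has the lower, that is the more negative, reaction energy is said only for differences above 1.0 kcal/mol. For the reaction energy at B3LYP-D3(BJ)/def2-SVP the calculation returns 6.7 kcal/mol for the acetyl member and 3.8 kcal/mol for the cyanomethyl member, so that the cyanomethyl member lies 2.9 kcal/mol lower. At B3LYP-D3(BJ)/def2-TZVP the acetyl member shows a reaction energy of 10.9 kcal/mol, the cyanomethyl member one of 7.7 kcal/mol: a difference of 3.2 kcal/mol, and the cyanomethyl member lies lower. Run the cyanomethyl member's reaction forwards and the acetyl member's backwards, on paper: the energy of that exchange is the cyanomethyl member's reaction energy less the acetyl member's. The step from B3LYP-D3(BJ)/def2-SVP to B3LYP-D3(BJ)/def2-TZVP changes the reaction energy of the acetyl member by +4.2 kcal/mol and that of the cyanomethyl member by +3.9 kcal/mol; that takes the difference from -2.9 kcal/mol to -3.2 kcal/mol: a change of 0.3 kcal/mol. In this class, where 397 pairs of 293 reactions are counted, one reaction energy shifts by 4.3 kcal/mol and a pair's difference by 0.5 kcal/mol (median sizes); in eight pairs out of ten the difference changes by 1.1 kcal/mol at most; ranking is possible at B3LYP-D3(BJ)/def2-SVP for 300 pairs: at B3LYP-D3(BJ)/def2-TZVP the ranking comes out the same in 274, opposite in none, too close to call in 26; that count includes this pair. If the pair is a new one of this class, take the difference as it stands at B3LYP-D3(BJ)/def2-SVP and use that value at B3LYP-D3(BJ)/def2-TZVP: eight pairs out of ten stay within 1.1 kcal/mol; of the 300 ranked pairs the ranking survives in 274; single reaction energies are shifted at least twice as much, 4.3 kcal/mol against 0.5 kcal/mol in the median; whether either level is right in itself, these counts do not say. Carried over unchanged, this pair's difference would be off by 0.3 kcal/mol, within the 1.1 kcal/mol allowed; the cyanomethyl member stays the lower member, at B3LYP-D3(BJ)/def2-SVP and at B3LYP-D3(BJ)/def2-TZVP.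

How often such an estimate holds was counted on some computed cases of the class; for further cases it may hold less often.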